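In `CCC[CH2:7][CH2:8][S@:1](C)=[O:9]>>CCC[CH:7]=[CH2:8].C[S:1][OH:9]`, H7-O9 forms, H7-C7 breaks and C8-S1 breaks. As drawn, from left to right, this step is a sulfoxide syn elimination. The reactant `CCC[CH2:7][CH2:8][S@:1](C)=[O:9]` is an open-chain sulfoxide: its sulfur, S1, carries a methyl group, the oxygen O9 and the methylene carbon C8, and it is drawn with a defined configuration. C8 is bonded to C7, a methylene carbon that bears H7 and a propyl chain. H7 passes from C7 to O9. C7-C8 rises to a double bond, and S1-O9 drops to a single bond. One product, `[CH2:8]=[CH:7]CCC`, is an alkene, with C8 as its methylene end and the propyl chain on C7. The other, `C[S:1][OH:9]`, is methanesulfenic acid, in which S1 is bonded to the methyl group and to O9, and O9 bears the former H7. One level serves throughout, B3LYP-D3(BJ)/def2-SVP, and the energies are electronic; nothing was optimised in a solvent model: the gas-phase geometries are kept, and the energy in such a model is computed on them as they are; barriers are heights above the reactant at its lowest located minimum. This step's barrier stands at 28.5 kcal/mol in a conductor-like polarizable continuum model of acetonitrile and at 27.6 kcal/mol in the SMD (solvation model based on density) continuum model of acetonitrile; that makes a shift of -0.9 kcal/mol. Looking at all 96 counted steps of this class, the shift of the barrier has -0.8 kcal/mol as its median and -1.0 kcal/mol to -0.4 kcal/mol as the span of eight in ten; this step is one of the counted; it lies within that span. When a further step of the class is taken up, take 0.8 kcal/mol off the value in the conductor-like model of acetonitrile, and the result estimates that step's barrier in the SMD model of acetonitrile, plus or minus 0.4 kcal/mol, the span's greatest distance from the median; the margin is on the shift alone, not on how true either model is. On the present step 28.5 kcal/mol less 0.8 kcal/mol comes out at 27.7 kcal/mol, while the SMD model of acetonitrile gives 27.6 kcal/mol; the gap, 0.1 kcal/mol, lies inside the margin; without the 0.8 kcal/mol of the rule the gap is 0.9 kcal/mol. On the same geometries the more reliable ωB97M-V/def2-TZVP puts this step's gas-phase barrier 10.8 kcal/mol higher than B3LYP-D3(BJ)/def2-SVP does.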